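How high is the barrier of this step, and how long are the two changing bonds at its transition state?

Let us begin with what the forecaster could see: the drawn structures, the bonds that change, and the question asked. It could see no number from the calculation. Here is the step as drawn, with labels on the reacting atoms: `[cH:1]1[c:8](C)[cH:7][c:6]([O:10][CH2:5][CH:9]=[CH2:2])[cH:13][c:3]1-c1c(-c2cc(-c3ccc(C(C)=O)cc3)ncc2)cn(n1)CC#N>>C(n1nc([C:3]2[CH:1]=[C:8](C)[C@@H:7]([CH2:2][CH:9]=[CH2:5])[C:6](=[O:10])[CH:13]=2)c(c1)-c1ccnc(-c2ccc(C(C)=O)cc2)c1)C#N`

In kind, the step is a Claisen shift of an allyl aryl ether.

Take the reactant side slowly. The ring of six carbons runs C3, C1, C8, C7, C6, C13. C6 carries O10, and O10 carries the allyl chain C5, C9, C2, with its double bond between C9 and C2. C8 carries a methyl group, and C3 carries a pyrazole ring. C7 is a ring carbon with one hydrogen, and it sits between C6 and C8. On the product side, C5-O10 breaks and C2-C7 forms, so the chain hangs from C7 through C2. O10-C6 rises to a double bond. C9-C5 becomes a double bond, and C2-C9 becomes single. C8-C1 also turns into a double bond, and C7 keeps its hydrogen.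

The forecaster pictured one concerted shift of the allyl group from O10 to C7. It reasoned that the step would pay for losing the benzene ring, and that the new carbonyl group and carbon-carbon bond would repay that only in part. The forecaster reasoned that this cost would push the barrier up. The forecaster assumed that the methyl group and the remote pyrazole, pyridine and acetylphenyl groups would not move the barrier much. The forecaster expected no stabilising help for a somewhat dipolar transition state in the gas phase. The forecaster expected C5-O10 to be substantially stretched at the transition state. The forecaster reasoned that C2-C7 would be the longer of the two bonds there because the ring would resist losing its benzene bonding.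

Now to the calculation. The measure is gas-phase electronic energy, from the starting minimum. Behind both geometries and energies stands OrbMol v2, which is a neural network potential.

For the climb itself, the computation finds a 40.6 kcal/mol barrier. The blind guess of 36.5 kcal/mol for the barrier lay 4.1 kcal/mol too low. For the step as a whole, the computed figure is a reaction energy of 11.3 kcal/mol between the path's two minima. The path was followed from a single initial conformer.

Next comes the structure of the saddle point. GFN2-xTB gave the bond orders, of Wiberg's kind. The ring shows C6-C7 with a bond order of 1.20 in the transition structure, C7-C8 with a bond order of 1.22 and C6-C13 with a bond order of 1.21. Further round the ring stand C8-C1 with a bond order of 1.57 and C1-C3 with a bond order of 1.24. Beyond the ring stand O10-C6 with a bond order of 1.40, C9-C5 with a bond order of 1.47 and C2-C9 with a bond order of 1.45.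

That leaves the two bonds the question asked about, and the carbon-oxygen bond comes up now. The reactant has C5-O10 measuring 1.43 Å at the reactant end. The saddle point has C5-O10 with a bond order of 0.35 at the saddle point and a C5-O10 distance of 2.02 Å at the saddle. The guess of 2.12 Å for C5-O10 came out 0.10 Å too long.

Then the carbon-carbon bond. The product has C2-C7 at 1.56 Å in the path's last minimum. The saddle point has C2-C7 with a bond order of 0.37 in the transition state and a C2-C7 distance of 2.12 Å in the transition state. The guess of 2.30 Å for C2-C7 ended up 0.18 Å too long. The potential approximates ωB97M-V in def2-TZVPD. One shift fitted to DFT on related steps lowered the energy of the saddle point by three tenths of a kcal/mol.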